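Let us start where the forecaster started, with the drawing on the board: `C[c:2]1c(=O)o[cH:4][cH:5][cH:7]1.c1csc([C:8]#[CH:9])c1>>C[C@@:2]12C(=O)O[C@@H:4]([CH:5]=[CH:7]1)[C:8](c1cccs1)=[CH:9]2`. The forecaster pictured the six-membered ring as a four-carbon diene with C2 and C4 as its two ends. It thought of the alkyne as the two-carbon partner. The step drawn here, read from left to right, is a Diels-Alder reaction of a 2-pyrone with an alkyne. Partner A is `C[c:2]1[cH:7][cH:5][cH:4]oc1=O`, which bears C2, C4, C5 and C7, and partner B is `[CH:9]#[C:8]c1cccs1`, which bears C8 and C9.

Let us walk through the drawing slowly. C2 carries the methyl group and is bonded to the lactone carbonyl carbon. C4 is bonded to the ring oxygen. On the other molecule, C8 carries the thiophene ring and C9 is the terminal alkyne carbon. Two bonds form, C2-C9 and C4-C8, and nothing breaks, so the lactone stays in the product as a bridge across the new ring. Inside the old ring, C7-C5 rises to a double bond, while C2-C7 and C5-C4 each drop to a single bond; in the alkyne, C9-C8 drops from a triple to a double bond.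

What did the forecaster make of the height of the climb? It reasoned that the lactone carbonyl would drain the ring and leave an electron-poor diene. It expected the ring to pay for giving up its conjugated character on the way to the bridged adduct. The forecaster thought that the thiophene ring would activate the alkyne only modestly. A pair like this should need more than an activated diene and alkene would need.

What about the two new bonds? The forecaster expected an uneven approach. It reasoned that C9 would carry the larger frontier coefficient on the alkyne. A small terminal carbon should also approach at little cost, even with a methyl group waiting on C2. The forecaster concluded that C2-C9 would be the shorter bond at the saddle point. C4-C8 should trail, because the forecaster judged C4 and C8 to be the two more stabilized centres.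

And where on the path should the saddle point lie? The forecaster assumed that the reaction would be only moderately exothermic. It pictured forming bonds still long and a diene already noticeably bent. The transition state should then stand in the central region between reactants and product.

Now we turn to the calculation, and to the shape of the path as a whole. The path runs in one stage. How long are the forming bonds at the saddle point? The optimised structure has C2-C9 at 2.16 Å at the transition state. The forecast of 2.18 Å for C2-C9 is 0.02 Å longer than the calculated value and counts as a hit. The other forming bond stands at C4-C8 at 2.28 Å. The forecast of 2.35 Å for C4-C8 is 0.07 Å longer than the calculated value and counts as a hit. For scale, we write beside these C2-C9 at 1.53 Å at the product end of the path and C4-C8 at 1.53 Å.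

Lengths are one ruler, and we want a second one for the same structure. Charges are IAO charges and bond orders are Wiberg bond orders in the IAO basis, at B3LYP-D3(BJ)/def2-SVP. On the forming bonds we find C2-C9 with a bond order of 0.37 at the transition state and C4-C8 with a bond order of 0.31. Around the old ring we have C7-C5 with a bond order of 1.46, C2-C7 with a bond order of 1.34 and C5-C4 with a bond order of 1.39. The alkyne unit shows C9-C8 with a bond order of 2.35.

How far have the two forming bonds come? C2-C9 stands at 37% of its change in bond order, and C4-C8 stands at 32% of its change in bond order. The two forming bonds have made 34% of their change in bond order on average. The blind forecast that the transition state would be central does not hold: this is an early transition state.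

That leaves the energies, so we need the convention on the board. The level is M06-2X/def2-TZVP//B3LYP-D3(BJ)/def2-SVP in the gas phase and the energies are given in electronic energy, unless something else is named; a barrier is counted from the separated molecules. Over the whole step, the calculation arrives at a -33.6 kcal/mol reaction energy in electronic energy between the separate, relaxed molecules of the two sides at M06-2X/def2-TZVP//B3LYP-D3(BJ)/def2-SVP in the gas phase.

Before the barrier itself, let us look at the frontier orbitals of the two molecules. The gap from the HOMO of partner B to the LUMO of partner A at B3LYP-D3(BJ)/def2-SVP, 4.6 eV, is smaller than the gap from the HOMO of partner A to the LUMO of partner B at B3LYP-D3(BJ)/def2-SVP, 5.2 eV. Next we ask what it costs to bring each molecule into its saddle-point shape. The electronic distortion energy of partner A at B3LYP-D3(BJ)/def2-SVP in the gas phase, 19.9 kcal/mol, is larger than that of partner B, 15.5 kcal/mol. On the other side of the ledger stands an electronic interaction energy of -16.1 kcal/mol between the two distorted partners at the transition state at B3LYP-D3(BJ)/def2-SVP in the gas phase.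

Finally we come to the climb itself, where two figures go on the board. The first one is a 19.2 kcal/mol barrier in electronic energy above the separated molecules at B3LYP-D3(BJ)/def2-SVP in the gas phase. The second is a 24.2 kcal/mol barrier in electronic energy above the separated molecules at M06-2X/def2-TZVP//B3LYP-D3(BJ)/def2-SVP in the gas phase. The blind forecast of 27.0 kcal/mol for the barrier in electronic energy above the separated molecules at M06-2X/def2-TZVP//B3LYP-D3(BJ)/def2-SVP in the gas phase lies 2.8 kcal/mol over the calculated value.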